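`CC[C:2]#[N+:9][CH2-:7].C[C:3](CF)=[O:8]`

The single change between the two structures is the group on C2: an ethyl group in `CC[C:2]#[N+:9][CH2-:7]` and a hydrogen in `[CH:2]#[N+:9][CH2-:7]`. Each of them meets the same ketone, `C[C:3](CF)=[O:8]`, and the two reactions are drawn as `CC[C:2]#[N+:9][CH2-:7].C[C:3](CF)=[O:8]>>CC[C:2]1=[N:9][CH2:7][O:8][C@@:3]1(C)CF` and `[CH:2]#[N+:9][CH2-:7].C[C:3](CF)=[O:8]>>C[C@:3]1(CF)[CH:2]=[N:9][CH2:7][O:8]1`. Each product holds a five-membered ring. Two bonds form: C2-C3 joins the varied carbon to the carbonyl carbon, and C7-O8 joins the methylene end to the carbonyl oxygen. C3-O8 drops to a single bond, and C2-N9 drops from a triple to a double bond. The varied group sits directly on C2, an atom that gains a bond, and C7 stands two bonds from C2 through N9.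

What does this one group do to the barrier? What happens at the bond on C2, and what happens at the bond on C7? Where does the step end?

For the energies that follow, unless the sentence names something else, read every energy as electronic energy at ωB97M-V/def2-TZVP on geometries from B3LYP-D3(BJ)/def2-SVP in the gas phase and every barrier as measured from the separated molecules. In the calculation, going from the hydrogen member to the ethyl member lowers the barrier in electronic energy above the separated molecules at ωB97M-V/def2-TZVP//B3LYP-D3(BJ)/def2-SVP in the gas phase by 3.0 kcal/mol, from 1.8 kcal/mol to -1.2 kcal/mol.

For the new bonds, bond orders are Wiberg bond orders in the IAO basis, at B3LYP-D3(BJ)/def2-SVP. Begin at C2, where the group stands: how long is C2-C3 at each transition state, and what share of its change in bond order has it made? C7-O8 faces those two questions as well. In the optimised structures, the two members are about the same in the C2-C3 distance, the C7-O8 distance, the share of its change in bond order that C2-C3 has made and the share of its change in bond order that C7-O8 has made, all at the transition state.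

Within each member, which of the two new bonds has come further? The calculation finds that at the transition state of the ethyl member, C7-O8 is less advanced than C2-C3, and that at the transition state of the hydrogen member, C7-O8 is less advanced than C2-C3. Placed along the path, the transition state is early in both members.

Both paths end at the cyclic product, and the reaction energy in electronic energy between the separate, relaxed molecules of the two sides at ωB97M-V/def2-TZVP//B3LYP-D3(BJ)/def2-SVP in the gas phase for the hydrogen member, -59.0 kcal/mol, is higher than that for the ethyl member, -61.9 kcal/mol. A last comparison returns to the two barriers: the barrier in electronic energy above the separated molecules at B3LYP-D3(BJ)/def2-SVP in the gas phase for the ethyl member, -3.8 kcal/mol, is lower than that for the hydrogen member, 0.2 kcal/mol.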